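`CCCN(CCC)[C@@H]1CCn2c(ccc2[C:1](C(F)(F)F)=[O:3])C1.[RuH2:5]<-1<-2(<-[P](CC[NH:6]2CC[P]1(C(C)C)C(C)C)(C(C)C)C(C)C)<-[C-]#[O+]`

Two hydrides, H5 among them, sit next to the metal in the step `CCCN(CCC)[C@@H]1CCn2c(ccc2[C:1](C(F)(F)F)=[O:3])C1.[RuH2:5]<-1<-2(<-[P](CC[NH:6]2CC[P]1(C(C)C)C(C)C)(C(C)C)C(C)C)<-[C-]#[O+]>>CCCN(CCC)[C@@H]1CCn2c(ccc2[C@H:1](C(F)(F)F)[O-:3])C1.[RuH+:5]<-1<-2(<-[P](C(C)C)(CC[NH:6]1CC[P]2(C(C)C)C(C)C)C(C)C)<-[C-]#[O+]`. At the start Ru5 bears carbon monoxide and an amine pincer with two diisopropylphosphino arms. Within the pincer, nitrogen N6 carries H6. The ketone partner has its carbonyl carbon C1, bonded to oxygen O3, between a trifluoromethyl group and a pyrrole ring, and that ring is fused to a further ring with a dipropylamino group. The geometries and energies rest on OrbMol v2 (a neural network potential). At the start the two drawn molecules make up a single complex. The step is a hydride transfer from ruthenium to a carbonyl carbon, which gives an ion pair. By the drawing, C1-H5 forms, and Ru5-H5 breaks.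

The forecaster saw the drawing, the kind of step, the method and a note on the starting form, but no number. The forecaster reasoned that H5, sitting opposite the other hydride, a very strong donor, was weakly held and strongly hydridic. It expected N6-H6 to dock O3 in the starting form and to polarise that oxygen as H5 moved. It judged that the trifluoromethyl group would draw electrons from C1 and stabilise the developing alkoxide, while the electron-rich pyrrole ring, losing its conjugation with the carbonyl, would make the ketone less eager, and it gave the remote amine little weight. From these points it expected a low barrier with an early-to-middling saddle point, C1-H5 still long and Ru5-H5 only modestly stretched. It noted that charge separation in the gas phase is normally costly, but reasoned that the ions would stay in contact, the alkoxide held by N6-H6 and drawn to a vacant site on the cationic metal. It also weighed a strong carbon-hydrogen bond replacing a weak metal-hydride bond, and concluded that the step would run slightly downhill.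

OrbMol v2 approximates ωB97M-V/def2-TZVPD, and a small network trained at this level on similar steps corrected the electronic energies. Electronic energies contain no zero-point energy, and a hydrogen moves in this step. Numbers mean gas-phase electronic energy, measured from the starting form. The step demands a climb of 5.6 kcal/mol to the saddle point. The start is one located arrangement of the partners, in one conformer, which need not be the lowest. The guess for the barrier, 9.0 kcal/mol, came out 3.4 kcal/mol too high. The step ends 4.3 kcal/mol below its start. For the end minus the start the forecast was -4.0 kcal/mol, 0.3 kcal/mol too high. The energies leave 9.9 kcal/mol for the reverse step.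

The saddle point finds H5 in flight between the metal and C1. C1-H5 measures 1.70 Å at the top of the barrier. On C1-H5 at the saddle the forecaster offered 1.68 Å, which is 0.02 Å too short. At the top of the barrier Ru5-H5 comes to 1.79 Å. The guess of 1.82 Å for Ru5-H5 in the transition structure was 0.03 Å too long. The other contacts complete that picture. At the top of the barrier O3···H6 reads 1.86 Å, and at the top of the barrier N6-H6 stands at 1.03 Å. At the top of the barrier the angle N6-H6-O3 comes to 153°. O3-C1 is 1.25 Å at the top of the barrier. The angle Ru5-H5-C1 measures 145° at the top of the barrier. At the top of the barrier Ru5-N6 stands at 2.18 Å.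

In the final form C1 carries the former H5, O3 and the trifluoromethyl group, and the metal keeps its other hydride. At the end H6 is still on N6 and holds O3, and the two ions lie together as a pair. At the end H5 still bridges to Ru5, a contact that is not drawn. No bond lengths are given for the start and the end, as too few were checked.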